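Let us put the reaction on the board: `c1csc(/[CH:4]=[CH:9]/[CH:1]=[CH2:5])c1.N#C[C:3]#[CH:6]>>N#C[C:3]1=[CH:6][C@@H:4](c2cccs2)[CH:9]=[CH:1][CH2:5]1`. C4 carries the thienyl group, and C5 is the methylene end of the same chain. C3 carries the cyano group, and C6 carries one hydrogen. Two bonds form, C5-C3 and C4-C6, and the product holds a six-membered ring. C1-C9 rises to a double bond. C5-C1 drops to a single bond, and so does C9-C4. C3-C6 is drawn triple on the left and double on the right.

As drawn, from left to right, this step is a Diels-Alder reaction with an alkyne as the dienophile.

A forecaster looked at these structures with no calculation in hand. The forecaster reasoned that the thienyl group should raise the highest occupied orbital of the diene. It reasoned that the cyano group should lower the lowest unoccupied orbital of the alkyne. The forecaster expected the two orbitals to match well. It thought that the diene would pay something to reach its s-cis form. The forecaster argued that the stiffer alkyne would cost something too, but that the cyano group should compensate. Turning to the overall energy, the step should trade two pi bonds for two new single bonds, the forecaster reasoned. It expected the new double bond to be conjugated with the cyano group. It thought that some conjugation between the thienyl ring and the diene would be lost.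

Now we need an energy.

The setting, unless another is named: electronic energy, ωB97M-V/def2-TZVP//B3LYP-D3(BJ)/def2-SVP, the gas phase, with a barrier measured from the separated molecules. The calculation gives this step a barrier that comes to 18.7 kcal/mol above the separated molecules, in electronic energy at ωB97M-V/def2-TZVP//B3LYP-D3(BJ)/def2-SVP in the gas phase. The blind forecast of 17.0 kcal/mol for the barrier in electronic energy above the separated molecules at ωB97M-V/def2-TZVP//B3LYP-D3(BJ)/def2-SVP in the gas phase lies 1.7 kcal/mol under the calculated value and counts as a hit.

Let us walk through the kinds of energy. Next we add zero-point energy and reach a barrier that comes to 19.7 kcal/mol above the separated molecules, in electronic energy with zero-point energy at ωB97M-V/def2-TZVP//B3LYP-D3(BJ)/def2-SVP in the gas phase. With enthalpy we stand at a barrier that comes to 18.9 kcal/mol above the separated molecules, in enthalpy at ωB97M-V/def2-TZVP//B3LYP-D3(BJ)/def2-SVP in the gas phase. Free energy takes us to a barrier that comes to 31.0 kcal/mol above the separated molecules, in free energy (harmonic, 1 atm) at ωB97M-V/def2-TZVP//B3LYP-D3(BJ)/def2-SVP in the gas phase. Grimme's treatment of the low modes leaves us with a barrier that comes to 31.6 kcal/mol above the separated molecules, in free energy (low modes after Grimme, 1 atm) at ωB97M-V/def2-TZVP//B3LYP-D3(BJ)/def2-SVP in the gas phase. A standard state for dissolved molecules is the reference concentration of each species, unit molarity, to which a free energy refers. On that footing the harmonic treatment has a barrier that comes to 29.1 kcal/mol above the separated molecules, in free energy (harmonic, 1 M) at ωB97M-V/def2-TZVP//B3LYP-D3(BJ)/def2-SVP in the gas phase. The low modes after Grimme have a barrier that comes to 29.7 kcal/mol above the separated molecules, in free energy (low modes after Grimme, 1 M) at ωB97M-V/def2-TZVP//B3LYP-D3(BJ)/def2-SVP in the gas phase.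

Now the zero of the count. A second starting point gives the step a barrier that comes to 19.7 kcal/mol above the complex of the two partners, in electronic energy at ωB97M-V/def2-TZVP//B3LYP-D3(BJ)/def2-SVP in the gas phase. The same zero gives a barrier that comes to 23.6 kcal/mol above the complex of the two partners, in free energy (harmonic, 1 M) at ωB97M-V/def2-TZVP//B3LYP-D3(BJ)/def2-SVP in the gas phase.

Where does the step lead? The step has a reaction energy of -63.4 kcal/mol between the separate, relaxed molecules of the two sides, in electronic energy at ωB97M-V/def2-TZVP//B3LYP-D3(BJ)/def2-SVP in the gas phase. The blind forecast of -52.0 kcal/mol for the reaction energy in electronic energy between the separate, relaxed molecules of the two sides at ωB97M-V/def2-TZVP//B3LYP-D3(BJ)/def2-SVP in the gas phase lies 11.4 kcal/mol over the calculated value. The path has a reaction energy of -62.4 kcal/mol between the minima at the two ends of the path, in electronic energy at ωB97M-V/def2-TZVP//B3LYP-D3(BJ)/def2-SVP in the gas phase. The same path has a reaction energy of -58.3 kcal/mol between the minima at the two ends of the path, in electronic energy at B3LYP-D3(BJ)/def2-SVP in the gas phase.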